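Both molecules, the hydroxy member `C=[C:4]([CH2:2][C:1](=O)O)[O:8]O` and the amino member `C=[C:4]([CH2:2][C:1](N)=O)[O:8]O`, have the same skeleton. C4 is an alkene carbon that holds the peroxide oxygen O8, C2 is the methylene group between C4 and C1, and C1 is a carbonyl carbon. The one difference is the group on C1: hydroxy in one molecule, amino in the other.

What has to happen to these atoms? The step, drawn for the hydroxy member, is `C=[C:4]([O:8]O)[CH2:2][C:1](=O)O>>C=[C:4]=[CH2:2].O=[C:1](O)[O:8]O`. C1-O8 forms, C2-C1 and C4-O8 break, and C2-C4 rises to a double bond. The reacting atoms form a ring of four atoms at the transition state. The varied group thus sits on a reacting atom, C1, which gains one bond and loses another. Both members give `C=C=C`, and the second fragment is `O=C(O)OO` from the hydroxy member and `NC(=O)OO` from the amino member.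

What should the group on C1 do to the barrier? The forecaster reasoned that the electrophilicity of C1 would decide the matter. It expected nitrogen to donate into the carbonyl more strongly than oxygen would. The forecaster thought that the amino carbonyl would accept O8 less willingly. It concluded that the hydroxy member would have the lower barrier, and it guessed a size for the gap between the two.

Barriers are counted from the minimum at the reactant end of the path; unless something else is named they are given in electronic energy, in the gas phase, at ωB97M-V/def2-TZVP//B3LYP-D3(BJ)/def2-SVP. As to the order of the two members, the blind forecast that the hydroxy member would have the lower barrier holds: the barrier in electronic energy above the minimum at the reactant end of the path at ωB97M-V/def2-TZVP//B3LYP-D3(BJ)/def2-SVP in the gas phase for the amino member, 79.5 kcal/mol, is higher than that for the hydroxy member, 77.8 kcal/mol. The blind forecast of 3.0 kcal/mol for the gap by which the hydroxy member would lie below the other, both barriers taken in electronic energy above the minimum at the reactant end of the path at ωB97M-V/def2-TZVP//B3LYP-D3(BJ)/def2-SVP in the gas phase, came out 1.3 kcal/mol too large, which counts as a hit. For the pair itself, the barrier in electronic energy above the minimum at the reactant end of the path at ωB97M-V/def2-TZVP//B3LYP-D3(BJ)/def2-SVP in the gas phase of the hydroxy member lies 1.7 kcal/mol below that of the amino member.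

Now to the two transition states. Bond orders are Wiberg bond orders in the IAO basis, at B3LYP-D3(BJ)/def2-SVP. The bond to ask about at the outset is the new one at the carbon that carries the varied group. The share of its change in bond order that C1-O8 has made at the transition state of the hydroxy member, 66%, is larger than that at the transition state of the amino member, 59%.

What of the other bond at that carbon? C2-C1 breaks in the same step. The share of its change in bond order that C2-C1 has made at the transition state of the amino member, 60%, is larger than that at the transition state of the hydroxy member, 52%.

Then there is the oxygen's old bond, C4-O8. The share of its change in bond order that C4-O8 has made at the transition state of the amino member, 63%, is smaller than that at the transition state of the hydroxy member, 71%. Within the hydroxy member, C4-O8 is further along than C2-C1 at the transition state of the hydroxy member.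

How evenly do the bonds change? The synchronicity at the transition state of the hydroxy member, 0.91, is smaller than that at the transition state of the amino member, 0.98.

How far along is each transition state overall? The mean share of their change in bond order that the three forming and breaking bonds have made at the transition state of the amino member, 60%, and that at the transition state of the hydroxy member, 63%, are about the same. On the position along the path, the transition state is late in both members.

Where does the step end? The reaction energy in electronic energy between the minima at the two ends of the path at ωB97M-V/def2-TZVP//B3LYP-D3(BJ)/def2-SVP in the gas phase for the amino member, 21.9 kcal/mol, is lower than that for the hydroxy member, 26.0 kcal/mol.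

One more pair of barriers remains. The hydroxy member has a barrier of 76.7 kcal/mol in electronic energy above the minimum at the reactant end of the path at B3LYP-D3(BJ)/def2-SVP in the gas phase for the hydroxy member. The amino member has a barrier of 77.5 kcal/mol in electronic energy above the minimum at the reactant end of the path at B3LYP-D3(BJ)/def2-SVP in the gas phase for the amino member.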